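`Br[C:2]#[N+:3][O-:1].CO[C:6]1=[CH:7]C(=O)CCC1>>CO[C@@:6]12CCCC(=O)[C@@H:7]1[C:2](Br)=[N:3][O:1]2`

`[CH:2]#[N+:3][O-:1].CO[C:6]1=[CH:7]C(=O)CCC1>>CO[C@@:6]12CCCC(=O)[C@@H:7]1[CH:2]=[N:3][O:1]2`

As drawn, from left to right, either reaction is a 1,3-dipolar cycloaddition of a nitrile oxide to an alkene.

Same in the bromo member and the hydrogen member: the alkene partner, a six-membered carbon ring that holds a ketone and the double bond C7-C6. C6 carries a methoxy group and is bonded to a ring methylene. C7 carries one hydrogen and is bonded to the ketone carbon. The other molecule in each reaction is a nitrile oxide, the chain C2, N3, O1, with C2 triple-bonded to N3, a positive formal charge on N3 and a negative one on O1. Two bonds form in each member: C2-C7 and O1-C6. C2-N3 drops to a double bond, and C7-C6 drops to a single bond. The one group that is changed sits on C2: a bromine atom in the bromo member, a hydrogen atom in the hydrogen member. C2 gains the bond to C7, so the group stands directly on a reacting atom, and it stays there in the product. Each product has a new five-membered ring of O1, N3, C2, C7 and C6, fused to the six-membered ring at C7-C6. C6 now carries both O1 and the methoxy group, and the ketone is untouched.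

No structure is optimised anew for the other kind of energy: geometries and harmonic frequencies are those of B3LYP-D3(BJ)/def2-SVP; which barrier is the lower is said only for gaps over 1.0 kcal/mol; the two barriers have one kind of zero: the separated molecules; the level and the medium stay the same throughout: B3LYP-D3(BJ)/def2-SVP, in the gas phase; the zero-point-corrected energy is the electronic energy plus the zero-point energy of the harmonic vibrations.

In electronic energy the barrier is 5.3 kcal/mol for the bromo member and 9.9 kcal/mol for the hydrogen member; the bromo member's is the lower by 4.6 kcal/mol.

The barriers in the zero-point-corrected energy are 5.5 kcal/mol for the bromo member and 10.9 kcal/mol for the hydrogen member: the bromo member has the lower one, by 5.4 kcal/mol.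

Between electronic energy and the zero-point-corrected energy the two barriers move by +0.2 kcal/mol (the bromo member) and +1.0 kcal/mol (the hydrogen member): the gap (the hydrogen member's barrier less the bromo member's) goes from +4.6 kcal/mol to +5.4 kcal/mol and so moves by 0.8 kcal/mol.

Over 781 counted pairs, made of 884 reactions of this class, by size, the median move is 0.8 kcal/mol for a barrier and 0.2 kcal/mol for a gap, and eight gaps of ten move by 0.4 kcal/mol or less; among the 445 pairs with a called gap in electronic energy the order is the same in the zero-point-corrected energy for 422, the other way round for none and too close to call for 23; this pair is among those counted.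

As for a further pair of this class, the gap in the zero-point-corrected energy is usually found within 0.4 kcal/mol of the gap in electronic energy; a single barrier is another matter: its median move, 0.8 kcal/mol, is at least twice the gap's, 0.2 kcal/mol; none of these numbers says how accurate the harmonic treatment is.

The gap of this pair moves by 0.8 kcal/mol, which lies beyond the 0.4 kcal/mol of eight in ten; the pair's order holds: the bromo member has the lower barrier in electronic energy and in the zero-point-corrected energy.

How often such an estimate holds was counted on some computed cases of the class; for further cases it may hold less often.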